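`CS[C:7](=[S:1])[O:4][CH2:3][CH2:2]N(C)C(C)=O>>CS[C:7]([SH:1])=[O:4].CC(=O)N(C)[CH:2]=[CH2:3]`

`CS[C:7](=[S:1])[O:4][CH2:3][CH2:2]c1ncco1>>CS[C:7]([SH:1])=[O:4].c1coc([CH:2]=[CH2:3])n1`

As drawn, from left to right, either reaction is a Chugaev elimination.

The two structures differ in one group. The acetyl(methyl)amino member has an amide nitrogen bearing a methyl and an acetyl group, and the oxazol-2-yl member has a five-membered ring, joined through its carbon between ring nitrogen and ring oxygen. Each reactant is a xanthate: C7 bears a methylthio group, the thione sulfur S1 and the oxygen O4, and O4 leads through the methylene carbon C3 to C2. In both reactions the H2-S1 bond forms, while H2-C2 and C3-O4 break. C2-C3 rises to a double bond, O4-C7 rises to a double bond, and C7-S1 drops to a single bond. S1, C7, O4, C3, C2 and H2 make up a ring of six atoms at the transition state. The varied group stands on C2, a ring atom that loses H2, and it stays bonded there. One product is common to both members: C7 now holds the methylthio group, the carbonyl oxygen O4 and the thiol sulfur S1 with the former H2. The other product is an alkene between C2 and C3 that carries the varied group on C2.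

Electronic energy and the gas phase hold for every barrier here; two barriers that lie 1.0 kcal/mol or less apart count as too close to call; the two barriers have one kind of zero: the reactant at its lowest located minimum; no structure is optimised anew for either level: the geometries are those of B3LYP-D3(BJ)/def2-SVP.

The acetyl(methyl)amino member's barrier stands at 42.1 kcal/mol and the oxazol-2-yl member's at 39.5 kcal/mol at B3LYP-D3(BJ)/def2-SVP: the two lie 2.6 kcal/mol apart, and the oxazol-2-yl member has the lower barrier.

The acetyl(methyl)amino member comes to a barrier of 40.4 kcal/mol at B3LYP-D3(BJ)/def2-TZVP, the oxazol-2-yl member to one of 37.0 kcal/mol; between the two lies a gap of 3.4 kcal/mol, the oxazol-2-yl member being the lower.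

With the change of level the acetyl(methyl)amino member's barrier moves by -1.7 kcal/mol and the oxazol-2-yl member's by -2.5 kcal/mol: the gap (the oxazol-2-yl member's barrier less the acetyl(methyl)amino member's) goes from -2.6 kcal/mol to -3.4 kcal/mol and so moves by 0.8 kcal/mol.

With 75 pairs of 92 reactions of this class counted, by size, the median move is 1.8 kcal/mol for a barrier and 0.6 kcal/mol for a gap, and eight gaps of ten move by 1.1 kcal/mol or less; among the 56 pairs with a called gap at B3LYP-D3(BJ)/def2-SVP the order is the same at B3LYP-D3(BJ)/def2-TZVP for 43, the other way round for none and too close to call for 13; this pair is one of those counted.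

For a further pair of this class, what the gap is at B3LYP-D3(BJ)/def2-SVP serves as the estimate at B3LYP-D3(BJ)/def2-TZVP, and 1.1 kcal/mol is what eight of ten keep within; against a gap's 0.6 kcal/mol, a barrier's own median move is 1.8 kcal/mol: twice as much or more; the 1.1 kcal/mol comes from the spread of the gaps' moves and holds nothing of the error of either level.

With 0.8 kcal/mol, the move of this pair's gap lies within the 1.1 kcal/mol that eight of ten keep; and the order stands: the lower barrier is the oxazol-2-yl member's at B3LYP-D3(BJ)/def2-SVP and at B3LYP-D3(BJ)/def2-TZVP.

How often such an estimate holds was counted on some computed cases of the class; for further cases it may hold less often.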